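Two bonds have to be made in `Clc1ccc(/[CH:2]=[S+:8]/[O-:1])cc1.Cl[C:6]#[CH:7]>>Clc1ccc([C@H:2]2[S:8][O:1][CH:7]=[C:6]2Cl)cc1`: C2-C6 and O1-C7, and no atom leaves its partner. As drawn, from left to right, this step is a 1,3-dipolar cycloaddition of a sulfine (a thiocarbonyl oxide) to an alkyne. This sulfine has two forms, and this step starts from the one with the larger group on carbon across from the oxygen; its barrier and reaction energy count from that form alone. The sulfine carries a hydrogen and a para-chlorophenyl ring on C2, and C2 is double-bonded to S8; S8 bears a formal positive charge and its neighbour O1 a formal negative one. The partner is chloroethyne, an alkyne with the triple bond C6-C7, in which C6 bears the chlorine and C7 the hydrogen. The new bonds therefore link C2 to the chlorine-bearing carbon and O1 to the hydrogen-bearing carbon. C2-S8 drops to a single bond, and C6-C7 is a double bond in the product. The product has no formal charges and holds a five-membered ring of C2, S8, O1, C7 and C6. In it, C2 is a stereocentre bonded to hydrogen, the aryl ring, S8 and C6, and it is drawn with one configuration. A solvent model enters by single points alone, on the geometries optimised in the gas phase; the zero of every barrier is the separated molecules; every barrier here is an electronic energy at B3LYP-D3(BJ)/def2-SVP. For this step the calculation gives a barrier of 9.9 kcal/mol in the gas phase and of 12.7 kcal/mol in a conductor-like polarizable continuum model of acetonitrile: a change of +2.8 kcal/mol. Taking the 695 counted steps of the class together, the median of the shifts is +3.1 kcal/mol, and +1.5 kcal/mol to +4.2 kcal/mol is the span of eight in ten; this step, itself counted, lies within that span. When a further step of the class is taken up, add 3.1 kcal/mol to the value in the gas phase, and the result estimates that step's barrier in the conductor-like model of acetonitrile; that estimate has a margin of 1.6 kcal/mol, the span's greatest distance from the median; the margin speaks of the shift alone and leaves open whether the continuum model is right; the margin of this class is larger than half of its median shift (1.6 kcal/mol against 3.1 kcal/mol): in eight of ten counted steps the barrier shifts the same way, by +1.5 kcal/mol at one end and +4.2 kcal/mol at the other. On the present step 9.9 kcal/mol plus 3.1 kcal/mol comes out at 13.0 kcal/mol, while the conductor-like model of acetonitrile gives 12.7 kcal/mol, a distance of 0.3 kcal/mol, inside the margin; had nothing been added, 2.8 kcal/mol would lie between the two. The def2-SVP basis is too small for the bonds of oxidised sulfur. On the same geometries the more reliable ωB97M-V/def2-TZVP gives this step a gas-phase barrier of 19.7 kcal/mol.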